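Let us start with what stands on the board. The diene `F/[CH:8]=[CH:2]/[CH:6]=[CH2:9]` carries a fluorine on C8, one of its two terminal carbons, while the other terminus, C9, is a plain methylene end. Between them sit C2 and C6, each with a hydrogen only. The partner `CC(=O)/[CH:3]=[CH:5]/Cl` has an acetyl group on C3 and a chlorine on C5, on opposite sides of the C5-C3 double bond.

Now we draw the product, `CC(=O)[C@@H:3]1[C@H:8](F)[CH:2]=[CH:6][CH2:9][C@H:5]1Cl`. C9-C5 is a new bond, and C8-C3 is a new bond, so the fluorine-bearing carbon ends up next to the acetyl-bearing carbon, and the methylene end next to the chlorine-bearing carbon. C6-C2 rises to a double bond. C9-C6 drops to a single bond, C2-C8 drops to a single bond, and C5-C3 drops to a single bond. At the saddle point the reacting atoms form a ring of six atoms, with the diene s-cis and the approach endo. The saddle point and the minima on both sides were optimised at B3LYP-D3(BJ)/def2-SVP in the gas phase; every other level is a single point on those structures.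

What do we want to know? How high is the barrier at the level of the geometries, and what do the other two levels make of the same step? Before any energy goes on the board, our convention: what follows is electronic energy at B3LYP-D3(BJ)/def2-SVP in the gas phase wherever nothing else is named, with each barrier counted from the separated molecules.

For the height of this step, the barrier in electronic energy above the separated molecules in the gas phase, always with the saddle point and the minima on both sides as optimised at B3LYP-D3(BJ)/def2-SVP, comes to 9.0 kcal/mol at B3LYP-D3(BJ)/def2-SVP, 19.8 kcal/mol at B3LYP/6-31G(d) and 11.2 kcal/mol at M06-2X/6-31G(d).

Then the reaction energies. At the level of the geometries we have a reaction energy in electronic energy between the separate, relaxed molecules of the two sides at B3LYP-D3(BJ)/def2-SVP in the gas phase that comes to -46.3 kcal/mol. The second level yields a reaction energy in electronic energy between the separate, relaxed molecules of the two sides at B3LYP/6-31G(d)//B3LYP-D3(BJ)/def2-SVP in the gas phase that comes to -36.3 kcal/mol. With the third we write down a reaction energy in electronic energy between the separate, relaxed molecules of the two sides at M06-2X/6-31G(d)//B3LYP-D3(BJ)/def2-SVP in the gas phase that comes to -52.3 kcal/mol.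

Now the shifts, in that order of levels. For the second level, in electronic energy in the gas phase, the change from B3LYP-D3(BJ)/def2-SVP to B3LYP/6-31G(d)//B3LYP-D3(BJ)/def2-SVP raises the barrier, counted from the separated molecules, by 10.9 kcal/mol. For the third, in electronic energy in the gas phase, the change from B3LYP-D3(BJ)/def2-SVP to M06-2X/6-31G(d)//B3LYP-D3(BJ)/def2-SVP raises the barrier, counted from the separated molecules, by 2.3 kcal/mol.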